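At the reactant end of the path stand two separate molecules, and I read them the way I read any scheme before setting up a reaction. One is an aryl azide, `O=[N+]([O-])c1ccc([N:5]=[N+:8]=[N-:7])cc1`. A nitro group sits opposite the azide on the benzene ring. The azide chain runs N5, N8, N7, with N5 on the ring and N7 at the free end; as drawn, N8 carries the formal plus charge and N7 the formal minus. The other molecule is acrylamide, `NC(=O)[CH:4]=[CH2:1]`, with the amide group on C4 and C1 as the methylene end of the double bond.

The product is `NC(=O)[C@@H:4]1[N:7]=[N:8][N:5](c2ccc([N+](=O)[O-])cc2)[CH2:1]1`. Going round its new five-membered ring, I count C4, N7, N8, N5 and C1. The aryl group stays on N5 and the amide group stays on C4. Two bonds form: N5-C1 is a new bond, and N7-C4 is a new bond. C1-C4 drops to a single bond, and N5-N8 drops to a single bond.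

That leaves a few practical questions. How high is the climb? Where on the path does the transition state lie? Do the two new bonds come in one after the other, or side by side? And is there any stop on the way?

The numbers need their ground rules: unless something else is named, an energy here is an electronic energy at B3LYP-D3(BJ)/def2-SVP in the gas phase, and a barrier is counted from the complex of the two partners. For the bonds, bond orders are Wiberg bond orders in the IAO basis.

The atoms to watch are the two pairs that have to meet, N5 with C1 and N7 with C4. Along the path, 2% into the stretch of the path in which the bonds change, the electronic energy at B3LYP-D3(BJ)/def2-SVP in the gas phase stands at 10.4 kcal/mol above the complex of the two partners; N5-C1 is 2.50 Å long (bond order 0.07), N7-C4 is 2.72 Å long (0.04).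

Next, look for the top of the climb. In the calculation, the transition state comes at 45% of the stretch of the path in which the bonds change. As for its character, judged by how far the bond changes have come, the transition state is early.

Now the height of that top. The calculation finds a barrier in electronic energy above the complex of the two partners at B3LYP-D3(BJ)/def2-SVP in the gas phase that comes to 18.6 kcal/mol. Scored again on the same geometry, the reaction has a barrier in electronic energy above the complex of the two partners at ωB97M-V/def2-TZVP//B3LYP-D3(BJ)/def2-SVP in the gas phase that comes to 22.4 kcal/mol.

Then comes the question of sequence, so take each new bond in turn. Here, N5-C1 reaches half of its change at 56% of the stretch of the path in which the bonds change, and N7-C4 reaches half of its change at 58% of that stretch. At the top of the climb the pair reads like this: N5-C1 and N7-C4 are about equally far along at the transition state.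

Does anything stop along the way? The path has a single stage.

What remains to look at is the five-membered ring closing at the product end of the path, with the same two pairs of atoms to read. There, 96% into the stretch of the path in which the bonds change, the electronic energy at B3LYP-D3(BJ)/def2-SVP in the gas phase stands at 12.6 kcal/mol below the complex of the two partners; N5-C1 is 1.57 Å long (bond order 0.91), N7-C4 is 1.61 Å long (0.90).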